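Take the drawing as it stands: `C(CC)/N=C1/N(c2c(C)cccc2)C(/C(S1)=C/c1cc(c(OC[CH:5]=[CH2:1])[c:3]c1)C(C)C)=O>>[c:3]12cc(/C=C3/C(=O)N(/C(S3)=N/CCC)c3ccccc3C)cc(c1OC[C@@H:5]2[CH2:1])C(C)C`. On the left, C3 is a ring carbon that carries no hydrogen, and it sits next to the ring carbon bearing the allyl ether oxygen. A methylene group joins that oxygen to C5, the inner carbon of the alkene, and C1 is the terminal methylene of the same alkene. The isopropyl group sits on the other ring carbon beside the oxygen-bearing carbon. In kind, the step is an attack of an aryl radical on an allyl group that makes a five-membered ring. Between the two sides, C5-C3 forms and C1-C5 becomes single.

The forecaster reasoned that an aryl radical is very reactive and that the new sigma bond should release a lot of energy. It expected an early transition state. The forecaster argued that the short tether through the oxygen and the methylene should force a less than ideal approach. It concluded that the barrier would be above that of an intermolecular addition. It reasoned that an early transition state should leave the forming bond long, while ring constraints should pull it in a little compared with open additions.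

Now the saddle point itself. The optimised structure has C5-C3 of length 2.34 Å in the transition structure and C1-C5 measuring 1.34 Å at the saddle point. The guess of 2.30 Å for C5-C3 lay 0.04 Å too short. The alkene carbons of the reactant show C1-C5 at 1.32 Å at the reactant end. The finished ring shows C5-C3 measuring 1.52 Å at the path's product end and C1-C5 measuring 1.48 Å at the product end.

How high is the climb? Barriers count from the path's first minimum, as gas-phase electronic energy. Geometries and energies come from OrbMol v2, a neural network potential. The step faces a 2.3 kcal/mol barrier. The blind forecast of 5.5 kcal/mol for the barrier turned out 3.2 kcal/mol too high. Where does the step finish? The computation gives a reaction energy of -35.2 kcal/mol, from one end of the path to the other. The path was followed from a single starting conformer. The potential approximates ωB97M-V in def2-TZVPD.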